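Which bonds have to be made and broken in `C/[N+:2]([CH2-:4])=[CH:1]/c1ccc(F)cc1.C[CH:7]=[CH2:6]>>C[N:2]1[CH2:4][C@@H:7](C)[CH2:6][C@@H:1]1c1ccc(F)cc1`?

The step drawn here, read from left to right, is a 1,3-dipolar cycloaddition of an azomethine ylide to an alkene.

C1-C6 and C4-C7 are the two new bonds. C1-N2 drops to a single bond, and C6-C7 drops to a single bond.

What reacts on the left-hand side? `[CH2-:4]/[N+:2](C)=[CH:1]\c1ccc(F)cc1` is the ylide. Its N2 carries a formal positive charge, a methyl group, a double bond to C1 and a single bond to C4. C4 is a methylene carbon with a formal negative charge, and C1 bears one hydrogen and a para-fluorophenyl group. `[CH2:6]=[CH:7]C` is propene: C6 is its terminal methylene carbon, and C7 bears one hydrogen and a methyl group.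

What stands on the right-hand side? `C[C@H:7]1[CH2:6][C@H:1](c2ccc(F)cc2)[N:2](C)[CH2:4]1` is a single neutral molecule, a pyrrolidine with no formal charges. Its ring of five atoms runs N2, C4, C7, C6, C1.

Which atoms of that ring are stereocentres? C1 and C7 are, each drawn with a defined configuration, and C6 stands between them.

Each reaction energy is taken between the separate, relaxed molecules of the two sides; the two levels differ in how the energy is computed, not in the structures: the geometries are those of B3LYP-D3(BJ)/def2-SVP; all energies are electronic energies in the gas phase. At B3LYP-D3(BJ)/def2-SVP this step's reaction energy is -64.6 kcal/mol; at ωB97M-V/def2-TZVP it is -72.1 kcal/mol: a shift of -7.5 kcal/mol. Over 449 counted steps of this class, shifts run from -8.5 kcal/mol to -5.0 kcal/mol in eight cases of ten, with a median of -6.9 kcal/mol; among those counted, this step lies inside that span. With a further step of this class in hand, the reaction energy at ωB97M-V/def2-TZVP is estimated as the one at B3LYP-D3(BJ)/def2-SVP less 6.9 kcal/mol, usually to within 1.9 kcal/mol, as far as that span reaches from the median; it is the shift's spread that the margin measures: how near either level comes to the true value is another matter. Worked on this step, -64.6 kcal/mol less 6.9 kcal/mol makes -71.5 kcal/mol, where ωB97M-V/def2-TZVP gives -72.1 kcal/mol, 0.6 kcal/mol away, inside the margin.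

How often such an estimate holds was counted on some computed cases of the class; for further cases it may hold less often.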